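`O=c1o[cH:1][c:2](C(F)(F)F)[cH:4][cH:6]1.c1ccc([C:3]#[CH:8])nc1>>O=C1O[C@H:1]2[C:2](C(F)(F)F)=[CH:4][C@@H:6]1[C:3](c1ccccn1)=[CH:8]2`

`O=c1o[cH:1][c:2](C(F)(F)F)[cH:4][cH:6]1.[CH:3]#[CH:8]>>O=C1O[C@@H:1]2[C:2](C(F)(F)F)=[CH:4][C@H:6]1[CH:3]=[CH:8]2`

As drawn, from left to right, either reaction is a Diels-Alder reaction of a 2-pyrone with an alkyne.

One thing differs between the two drawings: in the 2-pyridyl member, C3 of the alkyne carries a 2-pyridyl ring, and in the hydrogen member it carries a hydrogen. That ring is a pyridine, six atoms with one nitrogen among them, joined to the alkyne through the carbon next to its nitrogen. C8, the other alkyne carbon, carries a hydrogen in both members.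

The partner is the same pyrone in both reactions: a six-membered ring of five carbons and one oxygen, with a carbonyl group on a carbon beside that oxygen. Going round from the ring oxygen, the ring runs through C1, C2, C4 and C6 and back to the carbonyl carbon. C2 carries a trifluoromethyl group, and C1, C4 and C6 each carry a hydrogen.

Two bonds form, C6-C3 and C1-C8, and no bond breaks as drawn. C3-C8 goes from a triple to a double bond, C2-C1 and C6-C4 each drop to a single bond, and C4-C2 rises to a double bond. The group that is changed therefore sits directly on an atom that gains a bond.

Each product is a bicycle. C1 and C6 are its bridgeheads, linked by three two-atom bridges: the ring oxygen with the carbonyl carbon, C2 with C4, and C8 with C3. The 2-pyridyl ring or the hydrogen stays on C3, on the new ring double bond.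

A gap is called only where it is larger than 1.0 kcal/mol; the kind of energy and the medium stay the same throughout: electronic energy, in the gas phase; a barrier means, for both members, the height above the separated molecules; both levels use one set of geometries, optimised at B3LYP-D3(BJ)/def2-SVP.

For the 2-pyridyl member the barrier at B3LYP-D3(BJ)/def2-SVP is 14.7 kcal/mol, for the hydrogen member it is 18.4 kcal/mol; between the two lies a gap of 3.7 kcal/mol, the 2-pyridyl member being the lower.

At ωB97M-V/def2-TZVP the barrier is 21.0 kcal/mol for the 2-pyridyl member and 22.6 kcal/mol for the hydrogen member; between the two lies a gap of 1.6 kcal/mol, the 2-pyridyl member being the lower.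

Going from B3LYP-D3(BJ)/def2-SVP to ωB97M-V/def2-TZVP, the barrier of the 2-pyridyl member moves by +6.3 kcal/mol, that of the hydrogen member by +4.2 kcal/mol; with its sign, as the hydrogen member's barrier less the 2-pyridyl member's, the gap reads +3.7 kcal/mol and then +1.6 kcal/mol: a move of 2.1 kcal/mol.

For the 533 pairs counted in this class, which 315 reactions make up, the same change of level moves a barrier by 4.6 kcal/mol in the median and a pair's gap by 0.6 kcal/mol, sizes without sign; eight of ten gaps move by 1.4 kcal/mol or less; 344 of the pairs have a gap that is called at B3LYP-D3(BJ)/def2-SVP: at ωB97M-V/def2-TZVP the order is kept in 251 of these, turned round in 14 and too close to call in 79; this pair is among those counted.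

As for a further pair of this class, the estimate of the gap at ωB97M-V/def2-TZVP is the gap at B3LYP-D3(BJ)/def2-SVP, to within 1.4 kcal/mol in eight cases of ten; a single barrier is another matter: its median move, 4.6 kcal/mol, is at least twice the gap's, 0.6 kcal/mol; these numbers leave aside how near either level comes to the truth.

For this pair the gap's move is 2.1 kcal/mol: beyond the 1.4 kcal/mol that covers eight cases of ten; the order of the two holds, with the 2-pyridyl member the lower at B3LYP-D3(BJ)/def2-SVP as at ωB97M-V/def2-TZVP.

How often such an estimate holds was counted on some computed cases of the class; for further cases it may hold less often.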